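Which groups sit on the reacting atoms? The reaction as drawn is `C[Si](C)(C)O[CH2:3][CH2:8][O:5][CH:4]=[O:6]>>C[Si](C)(C)O[CH:3]=[CH2:8].[O:5]=[CH:4][OH:6]`. The reactant `C[Si](C)(C)O[CH2:3][CH2:8][O:5][CH:4]=[O:6]` is a formate ester on a two-carbon chain. C8 is a methylene carbon that bears the ester oxygen O5. C3 is the neighbouring methylene carbon, and it bears H3, a second hydrogen and the oxygen of a trimethylsilyloxy group. C4 is the formyl carbon, with one hydrogen, a single bond to O5 and a double bond to O6.

The step drawn here, read from left to right, is an ester pyrolysis (syn elimination of an acid from a carboxylic or carbonic ester).

Which atom takes the hydrogen? The carbonyl oxygen O6 does. The H3-C3 bond breaks and the H3-O6 bond forms, so H3 passes from carbon to oxygen.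

Where does the molecule come apart? At C8-O5, which breaks. This bond is the one link between the chain and the formyl unit, so one molecule becomes two.

What becomes of the bonds that remain in each fragment? In the chain, C3 has lost H3 and C8 has lost O5, and C3-C8 rises to a double bond. In the formyl unit, O5-C4 rises to a double bond and C4-O6 drops to a single bond.

How are the reacting atoms linked at the saddle point? H3, C3, C8, O5, C4 and O6 form a ring of six atoms.

What is new in the products? The silyl vinyl ether `[CH2:8]=[CH:3]O[Si](C)(C)C` has its new carbon-carbon double bond, with the trimethylsilyloxy group still on C3. In formic acid, `[O:5]=[CH:4][OH:6]`, O6 now bears the former H3 and O5 is the carbonyl oxygen.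

Counted from the reactant at its lowest located minimum; in this class one molecule passes through the saddle point; all at B3LYP-D3(BJ)/def2-SVP in the gas phase, the geometries and harmonic frequencies too. Zero-point energy is what a molecule's vibrations keep at absolute zero; a barrier takes in its change from starting point to saddle point. 52.1 kcal/mol in electronic energy, 47.3 kcal/mol with zero-point energy: a correction of -4.8 kcal/mol. Four in five of 208 counted reactions of the class show a correction from -5.1 kcal/mol to -4.2 kcal/mol, median -4.7 kcal/mol. For a further reaction of the class: its electronic barrier less 4.7 kcal/mol, margin 0.5 kcal/mol: enough in at least four of five counted reactions. For this reaction the median correction gives 47.4 kcal/mol, the computed barrier 47.3 kcal/mol: a gap of 0.1 kcal/mol, inside the margin.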